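`[CH:7]#[N+:5][O-:2].CC(=O)/[CH:3]=[CH:8]/C(F)(F)F`

We start where the forecaster started, with two molecules drawn side by side and nothing else. The forecaster reasoned that a three-atom dipole and a substituted alkene would join both ends in one step. To the forecaster the ketone would pull density out of the alkene, so that C3 should be the end that accepts a nucleophile, but this was a mistake: the ketone's pull makes the β carbon, C8, electrophilic. The forecaster also mistook C7 for the nucleophilic end of the dipole, which in a nitrile oxide is the oxygen, and reasoned that the bond from C7 to C3 should therefore be the more developed one at the saddle point. On that premise the oxygen end was thought to be the weaker bond-former, so the forecaster expected its contact with the carbon bearing the trifluoromethyl group to remain the longer of the two. For the height of the climb, the forecaster argued that two withdrawing groups on the alkene would keep the frontier orbital gap small, but that the trifluoromethyl group and the s-trans ketone should take back part of that advantage. The forecaster concluded that the saddle point would be early, since both new contacts should still be long there.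

Now let us put names on the board: partner A is `[CH:7]#[N+:5][O-:2]`, which bears O2, N5 and C7, and partner B is `CC(=O)/[CH:3]=[CH:8]/C(F)(F)F`, which bears C3 and C8. Reading the drawing, C7-C3 forms and O2-C8 forms, and the product `CC(=O)[C@@H:3]1[CH:7]=[N:5][O:2][C@H:8]1C(F)(F)F` carries a ring of five atoms with the acetyl group on C3 and the trifluoromethyl group on C8. As for the course of the reaction, the path has a single stage.

We look at geometry before energy. At the carbon end, the optimised saddle point has a C7-C3 distance of 2.17 Å at the transition state. The forecast of 2.20 Å for C7-C3 came out 0.03 Å too long, which counts as a hit. At the oxygen end we find an O2-C8 distance of 2.27 Å. On that second contact, the forecast of 2.50 Å for O2-C8 came out 0.23 Å too long. For scale, the closed ring shows a C7-C3 distance of 1.51 Å at the product end of the path and an O2-C8 distance of 1.44 Å. The motion across the saddle belongs to a single imaginary frequency of 416i cm-1, and within it C7-C3 makes up 73% of the stretching of the two forming bonds in the imaginary mode.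

How far have the bonds come? A word on bookkeeping: by bond order is meant the Wiberg bond order in the IAO basis, by charge the IAO charge, at B3LYP-D3(BJ)/def2-SVP. In the calculation, C7-C3 stands at 31% of its change in bond order at the transition state, and O2-C8 stands at 25% of its change in bond order. Counting both, on average the two forming bonds stand at 28% of their change in bond order. Where this places the saddle point along the path: the blind forecast that the transition state would be early holds: the saddle point is early.

We also ask what each molecule pays to reach that shape, and for this we need a convention: the level is B3LYP-D3(BJ)/def2-TZVP//B3LYP-D3(BJ)/def2-SVP in the gas phase and the energies are given in electronic energy, unless something else is named; a barrier is counted from the complex of the two partners. Bending costs 18.4 kcal/mol of electronic energy to distort partner A into its transition-state shape at B3LYP-D3(BJ)/def2-SVP in the gas phase. The alkene side needs 6.0 kcal/mol of electronic energy to distort partner B into its transition-state shape at B3LYP-D3(BJ)/def2-SVP in the gas phase. Against these stands an electronic interaction energy of -16.6 kcal/mol between the two distorted partners at the transition state at B3LYP-D3(BJ)/def2-SVP in the gas phase. Very little charge moves between the two: partner A has given up 0.04 e of charge at the transition state.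

What lies on the far side of the saddle? The ring closure comes with a reaction energy of -31.2 kcal/mol in electronic energy between the minima at the two ends of the path at B3LYP-D3(BJ)/def2-TZVP//B3LYP-D3(BJ)/def2-SVP in the gas phase.

That leaves the height of the climb itself. With another functional we get a barrier of 16.2 kcal/mol in electronic energy above the complex of the two partners at ωB97M-V/def2-TZVP//B3LYP-D3(BJ)/def2-SVP in the gas phase. At the reference level of our discussion the computed result is a barrier of 14.8 kcal/mol in electronic energy above the complex of the two partners at B3LYP-D3(BJ)/def2-TZVP//B3LYP-D3(BJ)/def2-SVP in the gas phase. The blind forecast of 12.0 kcal/mol for the barrier in electronic energy above the complex of the two partners at B3LYP-D3(BJ)/def2-TZVP//B3LYP-D3(BJ)/def2-SVP in the gas phase came out 2.8 kcal/mol too low. For steps of this kind the more reliable ωB97M-V/def2-TZVP puts the reaction energy about 12 kcal/mol lower than B3LYP-D3(BJ)/def2-TZVP does, which would make it about -43 kcal/mol for this step.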